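`C[C:9](C)=[CH:6][C:1](=O)[CH2:4]O`

The ring in which the bonds change has four atoms at the saddle point, C1, C4, C9 and C6, in the step `C[C:9](C)=[CH:6][C:1](=O)[CH2:4]O>>C[C:9](C)([CH:6]=[C:1]=O)[CH2:4]O`. The steps of one class all share one pattern of changing bonds between the same elements; in this step a carbon-carbon bond forms, a carbon-carbon bond breaks, a carbon-carbon single bond becomes a double bond and a carbon-carbon double bond becomes a single bond; the members are steps that start from one molecule, taken from two public data sets and computed anew. For the class it counts which bonds change and which of them share an atom, nothing else in the molecule; no member has more than 10 non-hydrogen atoms.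

What is the reactant? It is an open-chain ketone with a carbon-carbon double bond next to the carbonyl group. C1 is the carbonyl carbon; it carries the oxygen and has two carbon neighbours, C6 and C4. C6 bears one hydrogen and is double-bonded to C9. C9 carries two methyl groups. C4 is a methylene carbon with a hydroxyl group, and C1 is its one carbon neighbour.

Which bonds change at C1? Of the two carbon-carbon single bonds there, C4-C1 breaks and C1-C6 rises to a double bond.

Which bonds change at C9? C4-C9 forms, and C9-C6 drops to a single bond.

What is new in the product? It is a ketene: C6 is double-bonded to C1, and C1 is double-bonded to the oxygen, with these two as the only neighbours of C1. C9 is now a quaternary carbon, bonded to two methyl groups, to C6 and to C4, and the hydroxyl-bearing C4 has C9 as its one carbon neighbour.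

Both barriers count from the minimum at the reactant end of the path, at B3LYP-D3(BJ)/def2-SVP, with geometries and harmonic frequencies of that level, as an ideal gas at 298.15 K and 1 atm; in this class one molecule passes through the saddle point. From electronic to Gibbs free energy a barrier adds three changes: zero-point energy, thermal enthalpy, and entropy times minus the temperature. A correction of -2.0 kcal/mol leads from this step's barrier of 80.9 kcal/mol in electronic energy to 78.9 kcal/mol in free energy. -2.1 kcal/mol is the median correction over 812 of the class's steps, and -3.8 kcal/mol to -0.1 kcal/mol holds four in five of them; the step told here lies inside that range. An estimate for a further step of the class: its electronic barrier with 2.1 kcal/mol taken off, give or take 2.0 kcal/mol; at least four counted steps in five bear that out. Tried on this step: 80.9 kcal/mol with 2.1 kcal/mol taken off comes to 78.8 kcal/mol; the calculation gives 78.9 kcal/mol: 0.1 kcal/mol off, inside the margin.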